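Let us take this one slowly, and you begin with the drawing. The reactant is `CC(C)CN(N)N=O`, with labels `C[CH:5]([CH3:1])[CH2:2][N:10](N)[N:6]=[O:8]`. What sits where? N10 carries three things: an amino group, the nitroso unit made of N6 and O8, and the methylene carbon C2. C2 is joined to C5, and C5 bears two methyl groups. One of these is C1, and it carries H1. Now count round from O8 through N6, N10, C2, C5 and C1 to H1: that makes seven atoms, and these are the ring of the transition state.

Which bonds have to change? Compare with the products, `[CH2-:2]/[N+:10](N)=[N:6]\[OH:8]` and `[CH2:1]=[CH:5]C`. O8-H1 forms. C1-H1 breaks. C5-C2 breaks, so the molecule falls into two fragments. C5-C1 rises to a double bond, and that fragment is the alkene. N10-N6 also rises to a double bond, and N6-O8 drops to a single bond. The other fragment is drawn with a positive formal charge on N10 and a negative one on C2, while O8 now holds the former H1.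

What would you say from the structures alone? A forecaster tried this without seeing any number. The forecaster reasoned that a carbanion on a methylene carbon should be a high-energy species, even beside a cationic nitrogen. It reasoned that the reactant is a comfortable neutral molecule with nothing pushing the alkene out. The transition state should therefore look like the products, and the barrier was expected to exceed that of an ordinary fragmentation of this type. On the sequence, the forecaster argued that the hydrogen transfer to oxygen should come first. It thought that placing H1 on O8 would shift positive charge onto N10, and that only then could C5-C2 part with negative charge left on C2. The path was expected to have two stages under one transition state.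

Now walk the path yourself. Two conventions come before anything else: the level is B3LYP-D3(BJ)/def2-SVP in the gas phase and the energies are given in electronic energy, unless something else is named; a barrier is counted from the minimum at the reactant end of the path, and bond orders are Wiberg bond orders in the IAO basis.

Start near the reactant end and look at the distance from H1 to O8 and at the length of the carbon-carbon bond that has to go: 4% into the stretch of the path in which the bonds change, the electronic energy at B3LYP-D3(BJ)/def2-SVP in the gas phase stands at 30.8 kcal/mol above the minimum at the reactant end of the path; O8-H1 is 1.85 Å long (bond order 0.04), C5-C2 is 1.81 Å long (0.91), C1-H1 is 1.09 Å long (0.91).

How high is the top? The calculation gives a barrier of 83.6 kcal/mol in electronic energy above the minimum at the reactant end of the path at B3LYP-D3(BJ)/def2-SVP in the gas phase. Beside it, on the same geometries, stands a barrier of 91.0 kcal/mol in electronic energy above the minimum at the reactant end of the path at ωB97M-V/def2-TZVP//B3LYP-D3(BJ)/def2-SVP in the gas phase. On the height: the blind forecast of 50.0 kcal/mol for the barrier in electronic energy above the minimum at the reactant end of the path at B3LYP-D3(BJ)/def2-SVP in the gas phase came out 33.6 kcal/mol too low.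

Where on the path is that top? By the calculation, the transition state lies at 56% of the stretch of the path in which the bonds change. On its position: the blind forecast that the transition state would be late holds: judged by how far the bond changes have come, the transition state is late.

Next you want to know how the hydrogen and the carbon skeleton share the journey. For the new bond to oxygen, O8-H1 is half changed at 50% of the stretch of the path in which the bonds change. For the carbon-carbon bond, C5-C2 is half changed at 51% of that stretch. On the sequence: the blind forecast that O8-H1 would change before C5-C2 along the path stays open: the calculation does not settle it. On the shape of the path: the forecast that the path would run in two stages does not hold: along the path the bonds change in one stage.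

Finally go to the product end and look at the same three contacts once again, asking where H1 now sits and how wide the gap between the two fragments is: 97% into the stretch of the path in which the bonds change, the electronic energy at B3LYP-D3(BJ)/def2-SVP in the gas phase stands at 72.7 kcal/mol above the minimum at the reactant end of the path; O8-H1 is 0.99 Å long (bond order 0.78), C5-C2 is 2.56 Å long (0.07), C1-H1 is 1.88 Å long (0.06).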